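What does this step do to its bonds, and how high is its barrier: `C[SiH:7](C)[O:5]/[CH:9]=[CH:1]\[C:6](c1cc(F)cc(F)c1)=[O:8]>>C[SiH:7](C)[O:8]/[C:6](c1cc(F)cc(F)c1)=[CH:1]\[CH:9]=[O:5]`?

Start with the two bonds that carry the silicon: O8-Si7 has to be made and O5-Si7 has to be broken. The step drawn here, read from left to right, is a 1,5-shift of a silyl group between the two oxygens of a silyl enol ether of a 1,3-dicarbonyl compound.

Now take the reactant atom by atom. Si7 bears two methyl groups and one hydrogen, and its fourth bond goes to O5. O5 is joined to C9, which carries one hydrogen and stands in a double bond to C1. C1 also carries one hydrogen, and its remaining single bond goes to C6. C6 is a ketone carbon: it has a double bond to O8 and a single bond to a phenyl ring. That ring bears two fluorine atoms, each meta to the ring carbon joined to C6, and it stays as it is through the step. The drawn double bond C9-C1 has O5 and C6 on the same side. O5 and O8 are linked by the three carbons C9, C1 and C6.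

Four bonds of this chain change as well. C6-C1 rises to a double bond, and C9-O5 rises to a double bond. O8-C6 drops to a single bond, and C1-C9 drops to a single bond.

The product `C[SiH:7](C)[O:8]/[C:6](=[CH:1]\[CH:9]=[O:5])c1cc(F)cc(F)c1` carries the dimethylsilyl group on O8, and Si7 keeps its two methyl groups and its hydrogen. C6 now bears O8, the fluorinated phenyl ring and the double bond to C1. C9, with its one hydrogen, is now an aldehyde carbon, and O5 is its carbonyl oxygen. The drawn double bond C6-C1 has O8 and C9 on the same side.

Electronic energies in the gas phase, barriers from the reactant at its lowest located minimum; both levels on geometries from B3LYP-D3(BJ)/def2-SVP. +0.1 kcal/mol: by so much this step's barrier moves from B3LYP-D3(BJ)/def2-SVP, 7.9 kcal/mol, to ωB97M-V/def2-TZVP, 8.0 kcal/mol. Among the 100 steps of its class computed alike the median move is +0.1 kcal/mol; between -0.4 kcal/mol and +0.6 kcal/mol lie eight of ten: this step lies inside that span. A small median move, +0.1 kcal/mol: what counts on a next step of this class computed alike is the allowance, 0.5 kcal/mol around the barrier at B3LYP-D3(BJ)/def2-SVP with the median added: it held in eight of ten or more of these steps. On this step itself 7.9 kcal/mol with the median added gives 8.0 kcal/mol, 0.0 kcal/mol from the 8.0 kcal/mol at ωB97M-V/def2-TZVP: within that allowance; with nothing added the two barriers lie 0.1 kcal/mol apart; this step is one of the 100 steps counted.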